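`[NH:9]=[CH2:8].C[N:3](C=O)[CH:6]=O`

The imine on the left has two hydrogens on C8 and one on N9, and the imide beside it has a methyl group and two formyl groups on N3: `[NH:9]=[CH2:8].C[N:3](C=O)[CH:6]=O>>C[N:3](C=O)[CH2:8][NH:9][CH:6]=O`. Two carbon-nitrogen bonds form, a carbon-nitrogen bond breaks and a carbon-nitrogen double bond becomes a single bond: this step and the other members of its class, steps that start from two molecules, taken from a public data set and computed anew, share this pattern of bonds. For the class it counts which bonds change and which of them share an atom, nothing else in the molecules; no member has more than 10 non-hydrogen atoms.

In the imine, C8 and N9 are joined by a double bond, and only hydrogen sits on these two atoms beyond that bond. In the imide, N3 holds three carbons: the methyl carbon, the carbon of one formyl group, and C6, the carbon of the other formyl group. C6 bears one hydrogen and a doubly bonded oxygen. Four atoms react, two from each molecule. The carbon of the imine meets the nitrogen of the imide, and C8-N3 forms. The nitrogen of the imine meets the formyl carbon, and N9-C6 forms. N3-C6 breaks, and C8-N9 drops to a single bond. At the saddle point the reacting atoms C8, N9, C6 and N3 form a ring of four atoms. In the product, N3 bears C8 in place of C6, C8 is a methylene link between two nitrogens, and N9 bears one hydrogen and the formyl group of C6.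

Both barriers count from the separated molecules, at B3LYP-D3(BJ)/def2-SVP, with geometries and harmonic frequencies of that level, as ideal gases at 298.15 K and 1 atm each; in this class two molecules meet at the saddle point. To reach a free energy of activation the electronic barrier is corrected for zero-point energy, for thermal enthalpy and, through minus the temperature times its change, for entropy. In free energy the barrier of this step reads 57.4 kcal/mol, in electronic energy 44.8 kcal/mol: they differ by the correction, +12.6 kcal/mol. At the saddle point the two partners travel and tumble as one body; the free motion that is lost shows in the entropy term, +12.4 kcal/mol by itself. 102 steps of the class are counted: their median correction is +13.9 kcal/mol, and four of five run from +12.0 kcal/mol to +15.1 kcal/mol; this step's correction lies inside that range. Adding 13.9 kcal/mol to the electronic barrier of each of these steps gave the one in free energy to within 1.9 kcal/mol in at least four cases in five: the margin to keep. The rule's answer for this step is 58.7 kcal/mol, the calculated barrier 57.4 kcal/mol; they part by 1.3 kcal/mol: inside the margin.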